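Question: trace the step drawn below from its reactant end to its product end, bond by bond, and name the bonds that carry the change.

Answer. At the reactant end stands one molecule, `C[Se@@:1](=[O:2])[CH2:4][CH:8](c1ccco1)c1ccco1`. Se1 carries a methyl group, C4 and O2, and O2 is drawn doubly bonded to Se1. C4 is a methylene carbon joined to Se1 and to C8. C8 carries H8 and two furan rings, each attached through the ring carbon next to the ring oxygen. The reaction as drawn is `C[Se@@:1](=[O:2])[CH2:4][CH:8](c1ccco1)c1ccco1>>C[Se:1][OH:2].c1coc([C:8](c2ccco2)=[CH2:4])c1`. As drawn, from left to right, this step is a selenoxide syn elimination.

Reading the two sides against each other, H8 leaves C8 and ends on O2, so H8-O2 forms and H8-C8 breaks. C4-Se1 breaks as well, and selenium keeps its methyl group and O2. Se1-O2 drops from a double to a single bond; C8-C4, drawn single on the left, rises to a double bond on the right, and both furan rings stay on C8. One product holds Se1, O2, H8 and the methyl group; the other holds C4, C8 and the two rings. The drawing fixes the two ends of the step and leaves open the path between them.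

Unless something else is named, barriers are counted from the minimum at the reactant end of the path and given in electronic energy, in the gas phase, at B3LYP-D3(BJ)/def2-SVP. By bond order is meant the Wiberg bond order in the IAO basis.

The atoms to look at on the climb are H8, C8 and O2, and the bond to look at beside them is C4-Se1. 24% into the stretch of the path in which the bonds change, the electronic energy at B3LYP-D3(BJ)/def2-SVP in the gas phase stands at 5.2 kcal/mol above the minimum at the reactant end of the path; H8-O2 is 1.74 Å long (bond order 0.12), H8-C8 is 1.13 Å long (0.77), C4-Se1 is 2.08 Å long (0.80).

Where along this stretch does the transition state lie? The transition state comes at 46% of the stretch of the path in which the bonds change. How high does it stand? In the calculation the climb comes out as a barrier that comes to 12.1 kcal/mol above the minimum at the reactant end of the path, in electronic energy at B3LYP-D3(BJ)/def2-SVP in the gas phase. Beside it stands a barrier that comes to 19.6 kcal/mol above the minimum at the reactant end of the path, in electronic energy at ωB97M-V/def2-TZVP//B3LYP-D3(BJ)/def2-SVP in the gas phase.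

How far have the three drawn bonds come at that saddle point? Early or late is judged here by the bond orders: on average the three forming and breaking bonds have come 41% of their way at the transition state (early under 40%, late over 60%), which makes it central; the place on the way, in per cent of the stretch, is a second measure.

Do H8-C8 and H8-O2 change one after the other, or together? Along the path H8-C8 and H8-O2 change together. Along the path the bonds change in one stage. And where does C4-Se1 stand beside H8-O2 at the transition state? At the transition state, C4-Se1 is less advanced than H8-O2.

Then look at H8-O2, H8-C8 and C4-Se1 once more, towards the close of the stretch. 99% into the stretch of the path in which the bonds change, the electronic energy at B3LYP-D3(BJ)/def2-SVP in the gas phase stands at 9.2 kcal/mol below the minimum at the reactant end of the path; H8-O2 is 0.98 Å long (bond order 0.83), H8-C8 is 2.08 Å long (0.04), C4-Se1 is 2.83 Å long (0.12). At 99% of that stretch the path is not yet at its end: the energy there lies 5.4 kcal/mol above the minimum at the product end of the path. The calculation finds a reaction energy of -14.6 kcal/mol between the minima at the two ends of the path, in electronic energy at B3LYP-D3(BJ)/def2-SVP in the gas phase.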